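How much does the barrier of this step depend on the calculation behind it, and what do I allow for on a next step of the same class? Good question; start with the groups on the reacting atoms in the reaction as drawn: `[OH+]=C([C:2](Cl)=[CH2:1])/[CH:8]=[CH:4]/C(F)(F)F>>OC1=[CH:8][C@H:4](C(F)(F)F)[CH2:1][C+:2]1Cl`. The step drawn here, read from left to right, is a Nazarov cyclisation.

The reactant, `[CH2:1]=[C:2](Cl)C(=[OH+])/[CH:8]=[CH:4]/C(F)(F)F`, is a cation. Its one positive charge is drawn on an oxygen that bears a hydrogen and is double-bonded to an unlabelled central carbon. Two arms hang on that central carbon. In one arm stands C2, which bears a chlorine atom and is double-bonded to C1, a methylene end with two hydrogens. In the other arm stands C8, which bears one hydrogen and is double-bonded to C4. C4 bears one hydrogen and a trifluoromethyl group. The chlorine therefore sits right next to the central carbon, while the trifluoromethyl group sits at the far end of its arm. The atoms that meet are the two arm ends, C1 and C4.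

Now read across the arrow. C1-C4 is the new bond. C1-C2 drops to a single bond, and C8-C4 drops to a single bond. The product, `OC1=[CH:8][C@H:4](C(F)(F)F)[CH2:1][C+:2]1Cl`, carries the same single positive charge and holds a new five-membered ring of carbon atoms. In that ring, C1 is a methylene between C2 and C4, and C4 is a stereocentre with its hydrogen and trifluoromethyl group. C2 bears the chlorine and now the positive charge as drawn, and the central carbon bears a hydroxyl group and a double bond to C8.

Electronic energies in the gas phase, barriers from the reactant at its lowest located minimum; both levels on geometries from B3LYP-D3(BJ)/def2-SVP. This step's barrier reads 20.9 kcal/mol at B3LYP-D3(BJ)/def2-SVP and 20.4 kcal/mol at B3LYP-D3(BJ)/def2-TZVP, a move by -0.5 kcal/mol. Its class, 130 steps computed alike, has a median of -0.4 kcal/mol for that change, with eight of ten from -1.5 kcal/mol to +0.2 kcal/mol: this step lies inside that span. The class's median move, -0.4 kcal/mol, is small: what counts on a next step of this class computed alike is the allowance: the barrier at B3LYP-D3(BJ)/def2-SVP with the median added came within 1.1 kcal/mol of the barrier at B3LYP-D3(BJ)/def2-TZVP in eight of ten or more of these steps. This step's own sum, 20.5 kcal/mol, misses its barrier at B3LYP-D3(BJ)/def2-TZVP by 0.1 kcal/mol: within the allowance; without the median added the miss is 0.5 kcal/mol; this step is itself among the 130 steps counted.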